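The forecaster reasoned from one feature above the rest: a seven-membered ring closed through a sulfur that carries two oxygens.

The reaction as drawn is `O=[S:3]1(=O)[CH2:1][CH:7]=[CH:9][CH:5]=[CH:8][C:2]1(c1ncco1)c1ncco1>>O=[S:3]=O.c1coc([C:2](c2ncco2)=[CH:8]/[CH:5]=[CH:9]\[CH:7]=[CH2:1])n1`.

As drawn, from left to right, this step is a cheletropic loss of sulfur dioxide from a 2,7-dihydrothiepine 1,1-dioxide to a hexa-1,3,5-triene whose middle double bond is cis along the chain.

What do the structures show? C2 carries two oxazole rings, and C1 is a bare methylene. As drawn, C1-S3 and C2-S3 break, C7-C9 and C5-C8 drop to single bonds, and C1-C7, C9-C5 and C8-C2 rise to double bonds. The sulfur leaves with both of its oxygens as a free molecule.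

What should the two breaking bonds look like at the saddle point? The forecaster reasoned that both would break in one motion. It reasoned that each oxazole ring should delocalize developing radical or anionic character at C2. It expected C2-S3 to be much further along in breaking than C1-S3. The sulfur was expected to swing away from the doubly substituted carbon. C1-S3 was expected to remain a fairly ordinary partial bond.

Where should the saddle point sit along the path? The forecaster judged that breaking well underway at one end and moderate at the other would make the transition state central.

And how high should the barrier be? The forecaster expected it to lie clearly below that of a five-membered analogue. It reasoned that the two oxazole rings would lower it further by stabilizing the loosening C2-S3 bond. The flexible ring and the full conjugation of the product were expected to make the loss of the sulfur fragment easy.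

Now the calculation, and the lengths come up for answer. The optimised reactant has C1-S3 measuring 1.84 Å at the reactant end of the path and C2-S3 measuring 2.01 Å.

At the saddle point the calculation finds C1-S3 measuring 2.18 Å at the transition state. The forecast of 2.25 Å for C1-S3 was 0.07 Å too long, which counts as a hit.

On the side of the oxazole rings, the computed structure shows C2-S3 measuring 2.55 Å. The forecast of 2.65 Å for C2-S3 was 0.10 Å too long, which counts as a hit.

The next question is the position of the saddle point on the path. The bond orders are of Wiberg's kind, in the IAO basis and the charges are IAO charges, at B3LYP-D3(BJ)/def2-SVP. The bond order of C1-S3 at the transition state, 0.40, is larger than that of C2-S3, 0.17. Along the carbon chain the saddle point carries a bond order of 1.36 for C1-C7 at the transition state, a bond order of 1.39 for C9-C5 and a bond order of 1.34 for C8-C2. Beside them stand a bond order of 1.44 for C7-C9 and a bond order of 1.46 for C5-C8. On the departing atom the calculation has S3 with a charge of 1.83 e at the reactant end of the path, set against S3 with a charge of 1.49 e at the transition state. C1-S3 has covered 49% of the way to its product bond order, and C2-S3 has covered 71% of the way to its product bond order. The two breaking bonds have made 60% of their change in bond order on average, with a synchronicity of 0.82 at the transition state. The blind forecast that the transition state would be central holds: the saddle point is central. Along the path the bonds change in one stage.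

That leaves the height of the climb. Unless something else is named, an energy here is an electronic energy at M06-2X/def2-TZVP on geometries from B3LYP-D3(BJ)/def2-SVP in the gas phase, and a barrier is counted from the minimum at the reactant end of the path.

Does a surrounding medium shift the climb? Going from the gas phase to the SMD (solvation model based on density) continuum model of acetonitrile at B3LYP-D3(BJ)/def2-SVP, in electronic energy, moves the barrier, counted from the reactant at its lowest located minimum, by 0.2 kcal/mol, which counts as about the same. Going from the gas phase to the SMD (solvation model based on density) continuum model of toluene at B3LYP-D3(BJ)/def2-SVP, in electronic energy, moves the barrier, counted from the reactant at its lowest located minimum, by 0.2 kcal/mol, which counts as about the same.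

The choice of method comes next. With the saddle point and the minima on both sides kept as optimised at B3LYP-D3(BJ)/def2-SVP, the barrier in electronic energy above the minimum at the reactant end of the path in the gas phase comes to 11.6 kcal/mol at B3LYP-D3(BJ)/def2-SVP, 12.6 kcal/mol at B3LYP-D3(BJ)/6-31G(d), 22.8 kcal/mol at ωB97X-D/def2-SVP, 25.6 kcal/mol at ωB97X-D/def2-TZVP and 24.7 kcal/mol at M06-2X/def2-TZVP. The blind forecast of 23.0 kcal/mol for the barrier in electronic energy above the minimum at the reactant end of the path at M06-2X/def2-TZVP//B3LYP-D3(BJ)/def2-SVP in the gas phase was 1.7 kcal/mol too low, which counts as a hit.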